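Which bonds have to be made and broken in `C[C@H](c1ccoc1)[CH:3]=[O+:2][BH3-:4]>>C[C@H](c1ccoc1)[CH2:3][O:2][BH2:4]`, and what does each side of this step look like? The bond H4-C3 has to be made and the bond B4-H4 has to be broken. As drawn, from left to right, this step is a hydride shift from boron to carbon in the Lewis adduct of a borane and a carbonyl compound. The reactant is a single neutral molecule carrying two formal charges. O2 bears the positive charge and is drawn doubly bonded to C3 and singly bonded to B4. B4 bears the negative charge and holds three hydrogens, H4 among them, beside O2. C3 carries one hydrogen of its own and is joined to a stereocentre, a carbon with a methyl group, a hydrogen and a furan ring, which is attached through a ring carbon not adjacent to the ring oxygen. The product is a single molecule with no formal charge on any atom. The former H4 now stands on C3, which holds two hydrogens. C3-O2 drops to a single bond. O2 has two single bonds, one to C3 and one to B4. B4 has three neighbours, O2 and two hydrogens. The comparison is of electronic energies in the gas phase; one set of geometries, optimised at B3LYP-D3(BJ)/def2-SVP, serves both levels; a reaction energy is the difference between the reactant and the product, each at its lowest located minimum. This step's reaction energy is -38.1 kcal/mol at B3LYP-D3(BJ)/def2-SVP and -37.0 kcal/mol at B3LYP-D3(BJ)/def2-TZVP; the shift is +1.1 kcal/mol. For this class (253 counted steps), the median shift is +1.1 kcal/mol, with eight of ten between +0.3 kcal/mol and +1.5 kcal/mol; this step is among those counted and lies inside that span. For a further step in this class, the estimate of the reaction energy at B3LYP-D3(BJ)/def2-TZVP is the value at B3LYP-D3(BJ)/def2-SVP plus 1.1 kcal/mol; 0.8 kcal/mol is the margin, as far as that span reaches from the median; the margin is on the shift between the two levels alone, not on how accurate either level is. Worked on this step, -38.1 kcal/mol plus 1.1 kcal/mol makes -37.0 kcal/mol: the value at B3LYP-D3(BJ)/def2-TZVP, to the tenth.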